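Two bonds have to be made in `CC(=O)[C:1]#[N+:3][O-:7].c1csc([CH:4]=[CH2:5])n1>>CC(=O)[C:1]1=[N:3][O:7][C@H:4](c2nccs2)[CH2:5]1`: C1-C5 and O7-C4, and no atom pair bonded on the left is parted on the right. The step drawn here, read from left to right, is a 1,3-dipolar cycloaddition of a nitrile oxide to an alkene. The nitrile oxide `CC(=O)[C:1]#[N+:3][O-:7]` carries an acetyl group on C1, which is joined to N3 by a triple bond; N3 bears a formal positive charge and its terminal oxygen, O7, a formal negative charge. The alkene `[CH2:5]=[CH:4]c1nccs1` has C4 double-bonded to C5 and is attached through C4 to a thiazole ring, at the ring carbon that lies between the sulfur and the nitrogen. C5 is a terminal methylene carbon, and C4 bears one hydrogen. In the product `CC(=O)[C:1]1=[N:3][O:7][C@H:4](c2nccs2)[CH2:5]1`, the new bond C1-C5 links the acetyl-bearing carbon to that methylene carbon, and the new bond O7-C4 links the oxygen to the thiazole-bearing carbon. C1-N3 drops to a double bond, C5-C4 drops to a single bond, and both formal charges are gone. The atoms C1, N3, O7, C4 and C5 make up a new five-membered ring. C4 is a stereocentre in this ring, drawn with one defined configuration and bearing O7, C5, one hydrogen and the thiazole ring. Each reaction energy is taken between the separate, relaxed molecules of the two sides; the geometries come from B3LYP-D3(BJ)/def2-SVP and stay the same at both levels; all energies are electronic energies in the gas phase. At M06-2X/def2-TZVP this step's reaction energy is -49.8 kcal/mol; at ωB97M-V/def2-TZVP it is -53.6 kcal/mol; that is a shift of -3.8 kcal/mol. In this class, with 1,539 steps counted, the median shift is -4.3 kcal/mol, with eight of ten between -5.1 kcal/mol and -3.3 kcal/mol; this step is among those counted and lies inside that span. With a further step of this class in hand, the estimate of the reaction energy at ωB97M-V/def2-TZVP is the value at M06-2X/def2-TZVP less 4.3 kcal/mol; 1.0 kcal/mol is the margin, as far as that span reaches from the median; such a margin covers the move from one level to the other and says nothing of the error left at the second. On this step: -49.8 kcal/mol less 4.3 kcal/mol gives -54.1 kcal/mol; the calculation at ωB97M-V/def2-TZVP has -53.6 kcal/mol, 0.5 kcal/mol away, inside the margin.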